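Which bonds have to be made and which broken in `[CH:1]#[N+:2][S-:5].c1csc([CH:8]=[O:4])c1>>c1csc([C@H:8]2[S:5][N:2]=[CH:1][O:4]2)c1`, and what sits at each reacting atom?

As drawn, from left to right, this step is a 1,3-dipolar cycloaddition of a nitrile sulfide to a carbonyl group.

Take the bonds by their labels. C1-O4 forms and S5-C8 forms, and these are the two new bonds of the step. No bond breaks outright. C1-N2 is drawn as a triple bond in the reactant and as a double bond in the product. O4-C8 is drawn as a double bond in the reactant and as a single bond in the product.

Now the two molecules. The nitrile sulfide `[CH:1]#[N+:2][S-:5]` is an open chain of three heavy atoms, with N2 in the middle, C1 at one end and S5 at the other. C1 bears one hydrogen, and the chain has no other substituent. N2 carries a formal positive charge and S5 a formal negative charge.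

The second molecule, `[O:4]=[CH:8]c1cccs1`, is an aldehyde. Its carbonyl carbon C8 bears O4, one hydrogen and a thiophene ring, joined at the ring carbon next to the ring sulfur. The bonds of the thiophene ring stay as drawn throughout.

The two ends of the chain pair with the two atoms of the carbonyl group: C1 with O4, S5 with C8. What is new in `[CH:1]1=[N:2][S:5][C@H:8](c2cccs2)[O:4]1` is a five-membered ring of O4, C1, N2, S5 and C8, drawn with no formal charges. C1 keeps its hydrogen, and C8, which keeps its hydrogen and the thiophene ring, is now a stereocentre.

Both barriers count from the separated molecules, at B3LYP-D3(BJ)/def2-SVP in the gas phase, with geometries and harmonic frequencies of that level; in this class two molecules meet at the saddle point.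

Vibrations keep half a quantum each even at absolute zero: the zero-point energy; its change on the way to the saddle point goes into the barrier.

In electronic energy 4.2 kcal/mol, with zero-point energy 5.8 kcal/mol: this reaction's correction comes to +1.6 kcal/mol.

Four in five of 42 counted reactions of the class show a correction from +0.9 kcal/mol to +1.8 kcal/mol, median +1.2 kcal/mol.

Among these reactions a correction of +1.2 kcal/mol brought the electronic barrier to the one with zero-point energy, within a margin of 0.6 kcal/mol, in at least four cases in five.

4.2 kcal/mol plus 1.2 kcal/mol makes 5.4 kcal/mol; computed: 5.8 kcal/mol; the gap, 0.4 kcal/mol, lies inside the margin.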